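Question: how high is the barrier of the step `C[C:7](C)=[S+:9][O-:2].FC(F)(F)OC[C:3]#[CH:4]>>C[C:7]1(C)[S:9][O:2][C:3](COC(F)(F)F)=[CH:4]1`, and what does each level of theory give for it?

Two new bonds have to be made, C7-C4 and O2-C3. No link between two atoms is lost as drawn. C7-S9 drops to a single bond. C4-C3, drawn triple in the alkyne `[CH:4]#[C:3]COC(F)(F)F`, is drawn double in the product `C[C:7]1(C)[CH:4]=[C:3](COC(F)(F)F)[O:2][S:9]1`, whose five-membered ring holds C7, S9, O2, C3 and C4. As drawn, from left to right, this step is a 1,3-dipolar cycloaddition of a sulfine (a thiocarbonyl oxide) to an alkyne.

The saddle point of this step, where the reacting atoms form a ring of five atoms, and the minima on both sides were optimised at B3LYP-D3(BJ)/def2-SVP; every other level here is a single point on those geometries. How high is the saddle point, what does the whole step release, and what do the other levels give for these two numbers?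

The setting, unless another is named: electronic energy, B3LYP-D3(BJ)/def2-SVP, the gas phase, with a barrier measured from the separated molecules. The calculation gives this step a 10.4 kcal/mol barrier at B3LYP-D3(BJ)/def2-SVP in the gas phase, in electronic energy, above the separated molecules. For the whole step, the same level yields a reaction energy of -62.3 kcal/mol at B3LYP-D3(BJ)/def2-SVP in the gas phase, in electronic energy, between the separate, relaxed molecules of the two sides.

The first single point changes the basis set alone, and it gives the step an 18.2 kcal/mol barrier at B3LYP-D3(BJ)/def2-TZVP//B3LYP-D3(BJ)/def2-SVP in the gas phase, in electronic energy, above the separated molecules. The whole step then comes to a reaction energy of -43.7 kcal/mol at B3LYP-D3(BJ)/def2-TZVP//B3LYP-D3(BJ)/def2-SVP in the gas phase, in electronic energy, between the separate, relaxed molecules of the two sides. Set against B3LYP-D3(BJ)/def2-SVP, B3LYP-D3(BJ)/def2-TZVP//B3LYP-D3(BJ)/def2-SVP raises the barrier, counted from the separated molecules, by 7.8 kcal/mol; both barriers are in electronic energy in the gas phase.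

The second single point keeps that basis set and changes the functional, and the saddle point now carries a 20.8 kcal/mol barrier at M06-2X/def2-TZVP//B3LYP-D3(BJ)/def2-SVP in the gas phase, in electronic energy, above the separated molecules. For the whole step, this single point yields a reaction energy of -49.9 kcal/mol at M06-2X/def2-TZVP//B3LYP-D3(BJ)/def2-SVP in the gas phase, in electronic energy, between the separate, relaxed molecules of the two sides. Set against B3LYP-D3(BJ)/def2-SVP, M06-2X/def2-TZVP//B3LYP-D3(BJ)/def2-SVP raises the barrier, counted from the separated molecules, by 10.4 kcal/mol; both barriers are in electronic energy in the gas phase.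

The third single point returns to the basis set of the optimisation under another functional, and there the step has a 9.9 kcal/mol barrier at PBE0-D3(BJ)/def2-SVP//B3LYP-D3(BJ)/def2-SVP in the gas phase, in electronic energy, above the separated molecules. Its whole course comes to a reaction energy of -68.8 kcal/mol at PBE0-D3(BJ)/def2-SVP//B3LYP-D3(BJ)/def2-SVP in the gas phase, in electronic energy, between the separate, relaxed molecules of the two sides. Set against B3LYP-D3(BJ)/def2-SVP, PBE0-D3(BJ)/def2-SVP//B3LYP-D3(BJ)/def2-SVP moves the barrier, counted from the separated molecules, by 0.5 kcal/mol: the two values count as about the same; both barriers are in electronic energy in the gas phase.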